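`CC(=O)[N-:2]/[N+:5](C)=[N:4]/C.c1ccc([C:9]#[CH:8])nc1>>CC(=O)[N:2]1[N:5](C)[N:4](C)[CH:8]=[C:9]1c1ccccn1`

`CC(=O)[N-:2]/[N+:5](C)=[N:4]/C.c1cc([C:9]#[CH:8])co1>>CC(=O)[N:2]1[N:5](C)[N:4](C)[CH:8]=[C:9]1c1ccoc1`

As drawn, from left to right, either reaction is a 1,3-dipolar cycloaddition of an azimine to an alkyne.

Same in both: the azimine and the way it joins the alkyne. The azimine is a chain of three nitrogens, N2, N5 and N4. N2 carries an acetyl group and the formal negative charge; N5 carries a methyl group and the formal positive charge; N4 carries a methyl group and is drawn double-bonded to N5. The partner is a terminal alkyne, with a hydrogen on C8 and a ring on C9. Two bonds form, N4-C8 and N2-C9, one at each end of the nitrogen chain. No bond breaks as drawn: N4-N5 drops to a single bond and C8-C9 drops to a double bond.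

The one thing changed is the ring on C9, an atom that gains a bond. In the 2-pyridyl member it is a six-membered ring with one nitrogen, joined to C9 through the carbon next to that nitrogen. In the 3-furyl member it is a five-membered ring with one oxygen, joined to C9 through a carbon one atom removed from that oxygen.

Each product is neutral and holds a new five-membered ring of N2, N5, N4, C8 and C9. The acetyl group stays on N2 and the methyl groups stay on N5 and N4.

The two barriers have the same kind of zero: the separated molecules; two barriers that lie 1.0 kcal/mol or less apart count as too close to call; every barrier below is an electronic energy at B3LYP-D3(BJ)/def2-SVP; one set of geometries, from the gas phase, serves both media.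

The barriers in the gas phase are 4.2 kcal/mol for the 2-pyridyl member and 7.6 kcal/mol for the 3-furyl member; between the two lies a gap of 3.4 kcal/mol, the 2-pyridyl member being the lower.

The 2-pyridyl member comes to a barrier of 8.7 kcal/mol in a conductor-like polarizable continuum model of acetonitrile, the 3-furyl member to one of 11.1 kcal/mol; between the two lies a gap of 2.4 kcal/mol, the 2-pyridyl member being the lower.

The 2-pyridyl member's barrier moves by +4.5 kcal/mol from the gas phase to the conductor-like model of acetonitrile, the 3-furyl member's by +3.5 kcal/mol; with its sign, as the 3-furyl member's barrier less the 2-pyridyl member's, the gap reads +3.4 kcal/mol and then +2.4 kcal/mol: a move of 1.0 kcal/mol.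

Among 354 counted pairs that 297 reactions of the class form, barriers move by 3.7 kcal/mol in the median, gaps by 1.1 kcal/mol, each taken without its sign; in eight of ten pairs the gap moves by 2.1 kcal/mol at most; the order that is called in the gas phase, in 213 pairs, stands in the conductor-like model of acetonitrile in 173, is turned round in 2 and is too close to call in 38; this pair is among those counted.

With a further pair of the class in view, the gap in the conductor-like model of acetonitrile is usually found within 2.1 kcal/mol of the gap in the gas phase; against a gap's 1.1 kcal/mol, a barrier's own median move is 3.7 kcal/mol: twice as much or more; these numbers leave aside how near the continuum model comes to the truth.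

This pair's own move of the gap, 1.0 kcal/mol, lies within the 2.1 kcal/mol that covers eight cases of ten; the 2-pyridyl member has the lower barrier in the gas phase and in the conductor-like model of acetonitrile alike: the order holds.

How often such an estimate holds was counted on some computed cases of the class; for further cases it may hold less often.

Outside that comparison, on the same geometries, the more reliable ωB97M-V/def2-TZVP gives gas-phase barriers of 12.3 kcal/mol for the 2-pyridyl member and 15.7 kcal/mol for the 3-furyl member.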